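Question: for the addition of `[CH2:7]=[N+:9]=[N-:4]` to the ring double bond of `COC(=O)[C:2]1=[CH:1]C(=O)C=CC1=O`, how high is the barrier, how long are the two new bonds at the transition state, and where on the path does that transition state lie?

The forecaster could see the drawn structures, the list of bonds that change, the level of theory and the medium. It could see no energy, no length and no bond order. To fix the names, partner A is `[CH2:7]=[N+:9]=[N-:4]`, which bears N4, C7 and N9, and partner B is `COC(=O)[C:2]1=[CH:1]C(=O)C=CC1=O`, which bears C1 and C2. As drawn, C7 is the methylene end of the three-atom chain, N9 is its middle atom and N4 is its other end. C2 carries the ester group and is joined to a ring ketone carbon. C1 carries a hydrogen and is joined to the other ring ketone carbon. In the product `COC(=O)[C@:2]12[N:4]=[N:9][CH2:7][C@H:1]1C(=O)C=CC2=O` two bonds have formed, C7-C1 and N4-C2, so a five-membered ring is fused to the six-membered ring, and C1-C2 and C7-N9 each drop to a single bond. The reacting atoms at the saddle point form a ring of five atoms.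

The forecaster reasoned that the carbon end of the chain is its nucleophilic end. It thought that the ring double bond is made electron-poor by the ester and the two ketone groups. With a good nucleophile meeting such an alkene, the barrier was expected to be low for a cycloaddition. The forecaster assumed that the complex of the two molecules is only weakly bound, so that counting from it would add little. The forecaster pictured a single but uneven approach. It expected C7 to attack the more accessible carbon C1, and it expected that bond to be the shorter one at the saddle point. The closure of N4 onto the fully substituted C2 was expected to trail with a longer distance. The forecaster judged the ring closure to be strongly exergonic and both distances to be long against their final values, so it expected the transition state to come early.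

Now to the calculation, geometry to begin with. The optimised saddle point has a single imaginary frequency of 394i cm-1 and shows C7-C1 at 2.08 Å at the transition state. On this carbon-carbon distance, the forecast of 2.20 Å for C7-C1 is 0.12 Å longer than the calculated value and counts as a hit. The nitrogen end of the same structure has N4-C2 at 2.53 Å. The forecast of 2.70 Å for N4-C2 is 0.17 Å longer than the calculated value. For scale, the finished ring has C7-C1 at 1.54 Å at the product end of the path and N4-C2 at 1.54 Å.

The energy needs its convention: the level is ωB97M-V/def2-TZVP//B3LYP-D3(BJ)/def2-SVP in the gas phase and the energies are given in free energy (harmonic, 1 atm), unless something else is named; a barrier is counted from the complex of the two partners. From the complex to the saddle point the climb is a barrier in free energy (harmonic, 1 atm) above the complex of the two partners at ωB97M-V/def2-TZVP//B3LYP-D3(BJ)/def2-SVP in the gas phase that comes to 10.9 kcal/mol. Concerning this height, the blind forecast of 12.0 kcal/mol for the barrier in free energy (harmonic, 1 atm) above the complex of the two partners at ωB97M-V/def2-TZVP//B3LYP-D3(BJ)/def2-SVP in the gas phase lies 1.1 kcal/mol over the calculated value and counts as a hit. Beyond the saddle point the computed path ends with a reaction energy in free energy (harmonic, 1 atm) between the minima at the two ends of the path at ωB97M-V/def2-TZVP//B3LYP-D3(BJ)/def2-SVP in the gas phase that comes to -21.5 kcal/mol.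

What remains is the place of the saddle point on the path, which is read from bond orders; the charges are IAO charges and the bond orders are of Wiberg's kind, in the IAO basis, at B3LYP-D3(BJ)/def2-SVP. By this count C7-C1 has covered 42% of the way to its product bond order at the transition state, and N4-C2 has covered 18% of the way to its product bond order. Over the pair, the two forming bonds have made 30% of their change in bond order on average. As to the position, the blind forecast that the transition state would be early holds: this is an early transition state.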